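`CS[c:1]1o[cH:3][cH:2][cH:4]1.C1COC([CH:8]=[O:9])O1`

When the group on C1 changes from ethyl to methylthio, what happens to the barrier, and which bond at the transition state answers to the change?

Take the methylthio member with its atoms labelled: `CS[c:1]1o[cH:3][cH:2][cH:4]1.C1COC([CH:8]=[O:9])O1>>CS[C@@:1]12O[C@@H:3]([CH:2]=[CH:4]1)[C@@H:8](C1OCCO1)[O:9]2`. The ethyl member starts from `CC[c:1]1[cH:4][cH:2][cH:3]o1` in place of `CS[c:1]1[cH:4][cH:2][cH:3]o1`, and the partner `[O:9]=[CH:8]C1OCCO1` is the same in both. Two bonds form: C3-C8 joins the ring carbon C3 to the aldehyde carbon, and C1-O9 joins C1 to the aldehyde oxygen. C8-O9 drops to a single bond, and C2-C4 rises to a double bond. At the transition state the reacting atoms form a ring of six atoms, endo in both members.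

Where does the change sit? The varied group stands on C1, an atom that gains a bond. C3 is bonded to the ring oxygen, and that oxygen is bonded to C1. Two questions are open. Does the barrier differ between the members? Does the exchange reach only C1-O9, or C3-C8 as well?

How high is the barrier in each member? Unless something else is named, barriers are counted from the separated molecules and given in electronic energy, in the gas phase, at ωB97M-V/def2-TZVP//B3LYP-D3(BJ)/def2-SVP. In the calculation, from the ethyl member to the methylthio member the barrier in electronic energy above the separated molecules at ωB97M-V/def2-TZVP//B3LYP-D3(BJ)/def2-SVP in the gas phase goes down by 1.6 kcal/mol, from 15.5 kcal/mol to 13.9 kcal/mol. The geometry's own level gives a second pair of barriers, and there the barrier in electronic energy above the separated molecules at B3LYP-D3(BJ)/def2-SVP in the gas phase for the methylthio member, 9.9 kcal/mol, is lower than that for the ethyl member, 12.7 kcal/mol.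

What differs at the transition state? How far a bond has come is judged by its order, and bond orders are Wiberg bond orders in the IAO basis, at B3LYP-D3(BJ)/def2-SVP. The group stands on C1. The bond to ask about next is C1-O9. The two members are about the same in the C1-O9 distance and the share of its change in bond order that C1-O9 has made, all at the transition state.

The other new bond, C3-C8, starts from C3, the carbon on the other side of the ring oxygen. How long is it in each member? C3-C8 at the transition state of the ethyl member, 1.80 Å, is longer than that bond at the transition state of the methylthio member, 1.71 Å. How far has its bond order moved? The share of its change in bond order that C3-C8 has made at the transition state of the ethyl member, 67%, is smaller than that at the transition state of the methylthio member, 76%.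

How do the two new bonds stand against each other within one member? At the transition state of the ethyl member, C3-C8 is further along than C1-O9. Likewise, C3-C8 is further along than C1-O9 at the transition state of the methylthio member. Where on the path do the two saddle points stand? The transition state is central in both members.

Where does the step end? In the calculation, the reaction energy in electronic energy between the separate, relaxed molecules of the two sides at ωB97M-V/def2-TZVP//B3LYP-D3(BJ)/def2-SVP in the gas phase for the methylthio member, -3.4 kcal/mol, is higher than that for the ethyl member, -4.7 kcal/mol.

And the C3-C8 distance at the transition state, does it go along with the barrier?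

In this pair the lower barrier in electronic energy above the separated molecules at ωB97M-V/def2-TZVP//B3LYP-D3(BJ)/def2-SVP in the gas phase goes with the shorter C3-C8 distance at the transition state.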